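How high is the barrier of the step `C[C:2]#[N+:6][N-:1][C:7](C1CCC1)=[C:10](C)[CH3:3]>>C/[CH:2]=[N:6]/[N:1]=[C:7](/C1CCC1)[C:10](C)=[CH2:3]`, and what does that number depend on?

H3-C2 has to form and H3-C3 has to break. H3 starts on C3, one of the two methyl groups on C10, and ends on C2, the nitrile carbon, which keeps its own methyl group. The chain between these two carbons runs C3, C10, C7, N1, N6, C2. Along it, C3-C10 rises to a double bond, C7-N1 rises to a double bond and C10-C7 drops to a single bond. N6-C2, drawn triple on the left, is drawn double on the right. The formal plus on N6 and the formal minus on N1 are gone in the product, and the cyclobutyl ring on C7 is untouched as drawn. The step drawn here, read from left to right, is a [1,6] shift of hydrogen from a methyl group, cis to the dipole on the far carbon of the vinyl group, to the nitrile carbon of an N-vinyl nitrile imine, giving an azine. This shift is one of two rival steps of this nitrile imine, and this calculation does not show it to beat the other, ring closure to a 4H-pyrazole.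

Four questions stand open. From what point is the barrier counted? How does it move from one level of theory to another on the same geometries? What does a solvent model do to it? And where does the step end in energy?

As a convention, unless something else is named, an energy here is an electronic energy at ωB97M-V/def2-TZVP on geometries from B3LYP-D3(BJ)/def2-SVP in the gas phase and a barrier is counted from the reactant at its lowest located minimum. On that footing the calculation gives the step a 22.5 kcal/mol barrier above the reactant at its lowest located minimum, in electronic energy at ωB97M-V/def2-TZVP//B3LYP-D3(BJ)/def2-SVP in the gas phase. One molecule enters the step, so the count involves one species on the left. The minimum at the reactant end of the path is a starting point of its own. Counted from there, the step shows a 22.5 kcal/mol barrier above the minimum at the reactant end of the path, in electronic energy at ωB97M-V/def2-TZVP//B3LYP-D3(BJ)/def2-SVP in the gas phase.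

The second question comes next. The barrier in electronic energy above the reactant at its lowest located minimum in the gas phase, always with the saddle point and the minima on both sides as optimised at B3LYP-D3(BJ)/def2-SVP, comes to 19.8 kcal/mol at B3LYP-D3(BJ)/def2-SVP, 20.0 kcal/mol at B3LYP/6-31G(d), 22.2 kcal/mol at M06-2X/6-31G(d), 19.1 kcal/mol at PBE0-D3(BJ)/def2-TZVP and 22.5 kcal/mol at ωB97M-V/def2-TZVP. Each of these can be set against the level that supplied the geometries, and three such comparisons belong here. In electronic energy in the gas phase, the change from B3LYP-D3(BJ)/def2-SVP to B3LYP/6-31G(d)//B3LYP-D3(BJ)/def2-SVP moves the barrier, counted from the reactant at its lowest located minimum, by 0.2 kcal/mol: the two values count as about the same. Next, in electronic energy in the gas phase, the change from B3LYP-D3(BJ)/def2-SVP to M06-2X/6-31G(d)//B3LYP-D3(BJ)/def2-SVP raises the barrier, counted from the reactant at its lowest located minimum, by 2.4 kcal/mol. Finally, in electronic energy in the gas phase, the change from B3LYP-D3(BJ)/def2-SVP to PBE0-D3(BJ)/def2-TZVP//B3LYP-D3(BJ)/def2-SVP moves the barrier, counted from the reactant at its lowest located minimum, by 0.7 kcal/mol: the two values count as about the same.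

The solvent models come last, two for each of two solvents. At B3LYP-D3(BJ)/def2-SVP, in electronic energy, a conductor-like polarizable continuum model of acetonitrile in place of the gas phase moves the barrier, counted from the reactant at its lowest located minimum, by 0.1 kcal/mol: the two values count as about the same. With the second model of that solvent, at B3LYP-D3(BJ)/def2-SVP, in electronic energy, the SMD (solvation model based on density) continuum model of acetonitrile in place of the gas phase moves the barrier, counted from the reactant at its lowest located minimum, by 0.6 kcal/mol: the two values count as about the same. The other solvent gets the same pair of treatments. Here, at B3LYP-D3(BJ)/def2-SVP, in electronic energy, a conductor-like polarizable continuum model of toluene in place of the gas phase moves the barrier, counted from the reactant at its lowest located minimum, by 0.0 kcal/mol: the two values count as about the same. And with its second model, at B3LYP-D3(BJ)/def2-SVP, in electronic energy, the SMD (solvation model based on density) continuum model of toluene in place of the gas phase moves the barrier, counted from the reactant at its lowest located minimum, by 0.8 kcal/mol: the two values count as about the same.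

That leaves the end of the step. The step has a reaction energy that comes to -23.0 kcal/mol between the minima at the two ends of the path, in electronic energy at B3LYP-D3(BJ)/def2-SVP in the gas phase. The step has a reaction energy that comes to -29.4 kcal/mol between the minima at the two ends of the path, in electronic energy at ωB97M-V/def2-TZVP//B3LYP-D3(BJ)/def2-SVP in the gas phase.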